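The question: which bonds change in the step `[OH+]=[C:2]([CH:9]=[CH2:6])[C:8](c1ccoc1)=[CH2:7]>>O[C:2]1=[C:8](c2ccoc2)[CH2:7][CH2:6][CH+:9]1`, and what barrier belongs to that step in two kinds of calculation? The step drawn here, read from left to right, is a Nazarov cyclisation.

The bond to be made is C6-C7, and it joins the two methylene ends of the cation. No bond breaks. C6-C9 drops to a single bond, and C8-C7 drops to a single bond; each of the two is a double bond in the reactant.

The reactant `[CH2:6]=[CH:9][C:2](=[OH+])[C:8](=[CH2:7])c1ccoc1` is an open-chain cation, in which a chain of five carbons runs C6, C9, C2, C8, C7. At the middle of the chain stands C2, which carries a doubly bonded oxygen; that oxygen bears one hydrogen and the formal positive charge. On one side of C2 stands C9, which bears one hydrogen and is doubly bonded to the methylene end C6. On the other side stands C8, which is doubly bonded to the methylene end C7 and bears no hydrogen. Its substituent is a furan ring, attached through a ring carbon that is not bonded to the ring oxygen. That ring is drawn unchanged on both sides of the reaction.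

In the product `O[C:2]1=[C:8](c2ccoc2)[CH2:7][CH2:6][CH+:9]1`, C6-C7 closes a five-membered ring of C2, C8, C7, C6 and C9. C2 now bears a hydroxyl group and a double bond to C8, C6 and C7 are both methylene groups, and C9 bears one hydrogen and the formal positive charge.

Counted from the reactant at its lowest located minimum: electronic energies, gas phase, geometries from B3LYP-D3(BJ)/def2-SVP throughout.

The barrier of this step: 15.9 kcal/mol at M06-2X/def2-TZVP; 16.2 kcal/mol at ωB97M-V/def2-TZVP; the move, +0.3 kcal/mol.

The class's own record, 33 steps computed alike: a median move of -0.7 kcal/mol, eight of ten from -1.7 kcal/mol to -0.3 kcal/mol: this step lies over the upper end of that span.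

What to allow for on a next step of this class computed alike: 1.0 kcal/mol around the barrier at M06-2X/def2-TZVP with the class's median added, as in eight of ten or more of these steps.

This step's own sum, 15.2 kcal/mol, misses its barrier at ωB97M-V/def2-TZVP by 1.0 kcal/mol: within the allowance.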